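What happens between the two sides of `C/[CH:1]=[C:6](/C)[O:5][B:3](C)C.FC(F)[CH:2]=[O:4]>>C[C@H:1]([C:6](C)=[O:5])[C@@H:2](C(F)F)[O:4][B:3](C)C`, and what number belongs to that change?

C1-C2 and B3-O4 have to be made, and O5-B3 has to be broken.

As drawn, from left to right, this step is an aldol addition of a boron enolate to an aldehyde over a ring of six in which boron passes from the enolate's oxygen to the aldehyde's.

Start on the left, where two molecules stand. One is the boron enolate `C/[CH:1]=[C:6](/C)[O:5][B:3](C)C`, in which C1 and C6 share a carbon-carbon double bond and O5 links C6 to B3. A methyl group and a hydrogen sit on C1, one methyl group sits on C6, and two methyl groups sit on B3. The other molecule is difluoroacetaldehyde `[O:4]=[CH:2]C(F)F`, whose carbonyl group joins C2 to O4, with a hydrogen and a difluoromethyl group on C2.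

On the right stands one molecule, the ketone `C[B:3](C)[O:4][C@H:2](C(F)F)[C@H:1](C)[C:6](C)=[O:5]`. Its chain runs from C6 through C1 to C2, and B3 now hangs on O4. Three further bonds change as drawn. C1-C6 drops to a single bond, C6-O5 rises to a double bond, and O4-C2 drops to a single bond. O5 is now the carbonyl oxygen on C6. C1 and C2 are both stereocentres on the product side, and the drawing gives the configuration of each.

Both reaction energies are taken between the separate, relaxed molecules of the two sides, the reactant side's energy being taken off the product side's; geometries, harmonic frequencies and energies are all computed at B3LYP-D3(BJ)/def2-SVP in the gas phase; the class is one in which two molecules become one; ideal gases, 1 atm for each species, 298.15 K: so the free energies are defined; the entropy term is the step's change of entropy times minus the temperature, and entropy that is lost gives that term a plus sign.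

The correction of this step is +17.0 kcal/mol: its reaction energy is -37.0 kcal/mol in electronic energy and -20.0 kcal/mol in free energy.

One molecule is left where two moved and turned freely, their lost motion now vibration: the entropy term alone comes to +14.0 kcal/mol; what is left of the correction, +3.0 kcal/mol, is zero-point energy and thermal enthalpy.

Over 30,148 computed steps of every class in which two molecules become one (up to 28 non-hydrogen atoms), the corrections have their median at +18.1 kcal/mol; +16.0 kcal/mol to +19.8 kcal/mol holds four in five; for a similar step of a class not counted here the rule by the count of molecules says: add 18.1 kcal/mol to its electronic reaction energy; margin 2.1 kcal/mol. The margin is too narrow for some kinds of joining, though, whose correction is only about 15 kcal/mol.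

The 70 steps counted for this class have their median correction at +16.3 kcal/mol, and four in five of the corrections lie between +15.0 kcal/mol and +16.9 kcal/mol; this step's own correction lies over that range.

The class's own rule puts the reaction energy in free energy of a further step of the class at its electronic reaction energy plus 16.3 kcal/mol, margin 1.3 kcal/mol, the greatest distance from the median inside that range; at least four in five of the counted steps lie within it; it is the correction's spread that the margin measures: how accurate the reaction energy is at this level is another matter.

On this step, by the count of molecules alone, -37.0 kcal/mol plus 18.1 kcal/mol gives -18.9 kcal/mol, which lies 1.1 kcal/mol from the computed -20.0 kcal/mol: inside the count's margin of 2.1 kcal/mol.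

The class's rule on this step: -37.0 kcal/mol plus 16.3 kcal/mol gives -20.7 kcal/mol, which lies 0.7 kcal/mol from the computed -20.0 kcal/mol, inside the class's margin of 1.3 kcal/mol; on this step the class's rule is the closer of the two; a step beyond the end of the class's range that lies nearer the median can still lie inside the class's margin, which is that range's longer side.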